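Which bonds have to be made and broken in `CC(C)(O)[CH:4]([OH:3])[C:5](O)=[O:6]>>CC(C)(O)[C:4](=[O:3])[CH:5](O)[OH:6]`: C5-H4 and O6-H3 made, C4-H4 and O3-H3 broken? This step is classed by the bonds that change in it: a carbon-hydrogen bond forms, a hydrogen-oxygen bond forms, a carbon-hydrogen bond breaks, a hydrogen-oxygen bond breaks, a carbon-oxygen single bond becomes a double bond and a carbon-oxygen double bond becomes a single bond; the other members are steps that start from one molecule, taken from two public data sets and computed anew, that share this pattern. The class takes in which changing bonds share an atom and leaves out all else in a structure; in size the members go up to 10 non-hydrogen atoms.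

What are you starting from? The reactant is a carboxylic acid on a chain of four carbons. C5 is the acid carbon: it bears a hydroxyl group, the doubly bonded O6 and its bond to C4. C4 bears H4, the hydroxyl oxygen O3 with its H3, and a bond to a further carbon, which carries two methyl groups and a hydroxyl group of its own. Where do the two hydrogens go? H4 passes from C4 to C5, and H3 passes from O3 to O6. C4-O3 rises to a double bond, and C5-O6 drops to a single bond. What do the reacting atoms look like at the saddle point? There they form a ring of six atoms. And what do you get? The product is a ketone with its carbonyl group at C4, and O3 is the carbonyl oxygen. Its neighbour C5 now bears the former H4 and two hydroxyl groups, one of them new, made of O6 and H3.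

On geometries from B3LYP-D3(BJ)/def2-SVP throughout: electronic energies in the gas phase, with barriers from the minimum at the reactant end of the path. At M06-2X/def2-TZVP this step's barrier is 58.7 kcal/mol, at ωB97M-V/def2-TZVP 57.7 kcal/mol: a move by -1.0 kcal/mol. Over 80 steps of the class, computed alike, that change has a median of -0.9 kcal/mol; its middle eight tenths run from -1.5 kcal/mol to -0.3 kcal/mol: this step lies inside that span. For a next step computed alike expect the barrier at ωB97M-V/def2-TZVP within 0.6 kcal/mol of its barrier at M06-2X/def2-TZVP plus the class's median: of the steps counted, eight of ten or more bear that out. This step's own barriers, 58.7 kcal/mol at M06-2X/def2-TZVP and 57.7 kcal/mol at ωB97M-V/def2-TZVP, differ by 1.0 kcal/mol; the sum with the median, 57.8 kcal/mol, is 0.1 kcal/mol off, within the allowance. This step is itself among the 80 steps counted.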